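The first reactant, `C=C(Cl)C=O`, carries its labels as `Cl[C:1](=[CH2:7])[CH:8]=[O:4]`. C1 bears a chlorine atom, is doubly bonded to the methylene carbon C7 and is singly bonded to the aldehyde carbon C8, whose oxygen is O4. The chain O4, C8, C1, C7 is thus a four-atom unit with a double bond at each end. The second reactant, `C1=COCC1`, labelled `C1C[CH:2]=[CH:6]O1`, is a five-membered ring with one oxygen atom. Its double bond lies between C2 and C6; C6 is attached to the ring oxygen, and C2 is attached to a ring methylene group. In the product `Cl[C:1]1=[CH:8][O:4][C@H:2]2CCO[C@H:6]2[CH2:7]1` two new bonds have appeared. C7-C6 forms between two carbon atoms, and O4-C2 forms between the aldehyde oxygen and a carbon atom. C7-C1 drops to a single bond, C8-O4 drops to a single bond, C6-C2 drops to a single bond, and C1-C8 rises to a double bond. The reacting atoms make up a ring of six atoms at the transition state, and the arrangement is endo.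

The forecaster reasoned that the methylene carbon of the chlorinated partner is its electrophilic end and that the carbon of the cyclic partner without oxygen is its nucleophilic end. It reasoned that the drawn orientation joins these ends in the mismatched way, so that neither new bond could be driven away from the other. The forecaster expected a balanced, central transition state for that reason, and it expected a barrier above that of the matched orientation. The carbon-carbon bond should nevertheless change before the carbon-oxygen bond, because the forecaster thought that two carbons begin to bond at greater separation. The path was expected to run in a single stage, with no intermediate.

Two conventions are needed for following the path: barriers are counted from the complex of the two partners; unless something else is named they are given in electronic energy, in the gas phase, at B3LYP-D3(BJ)/def2-SVP. In addition, charges are IAO charges and bond orders are Wiberg bond orders in the IAO basis. The place to look at the reactant end is the pair of gaps that must close: 1% into the stretch of the path in which the bonds change, the electronic energy at B3LYP-D3(BJ)/def2-SVP in the gas phase stands at 10.1 kcal/mol above the complex of the two partners; C7-C6 is 2.54 Å long (bond order 0.07), O4-C2 is 2.56 Å long (0.04). The next thing to look at is the top of the profile, where the calculation finds a 23.7 kcal/mol barrier in electronic energy above the complex of the two partners at B3LYP-D3(BJ)/def2-SVP in the gas phase. On the same geometries the second method yields a 29.2 kcal/mol barrier in electronic energy above the complex of the two partners at ωB97M-V/def2-TZVP//B3LYP-D3(BJ)/def2-SVP in the gas phase. As to the height, the blind forecast of 24.0 kcal/mol for the barrier in electronic energy above the complex of the two partners at B3LYP-D3(BJ)/def2-SVP in the gas phase was 0.3 kcal/mol too high, which counts as a hit. Where along the stretch does this summit lie? The transition state comes at 44% of the stretch of the path in which the bonds change. Regarding its position, the blind forecast that the transition state would be central does not hold: judged by how far the bond changes have come, the transition state is early. The two new bonds can be compared at that summit: C7-C6 is further along than O4-C2 at the transition state. Turning to the sequence: the blind forecast that C7-C6 would change before O4-C2 along the path has the numbers leaning in its favour: they put C7-C6 ahead, though not by enough on every measure for a firm call. The forecast that the path would run in one stage holds: the path has a single stage. What remains is the product end, where the same two contacts are to be inspected: 99% into the stretch of the path in which the bonds change, the electronic energy at B3LYP-D3(BJ)/def2-SVP in the gas phase stands at 12.5 kcal/mol below the complex of the two partners; C7-C6 is 1.55 Å long (bond order 0.96), O4-C2 is 1.60 Å long (0.85).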